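In `O=[C:6]1[O:11][C@H:9]2[CH:7]=[CH:5][C@:8]1(C(F)(F)F)[CH:4]=[C:2]2C(F)F` a trifluoromethyl group sits on C8, and in `O=[C:6]1[O:11][C@@H:9]2[CH:7]=[CH:5][C@@:8]1(F)[CH:4]=[C:2]2C(F)F` a fluoro group sits in the same position. C8 is a bridgehead of the bicyclic lactone: it carries the carbonyl carbon C6 and belongs to the six-membered carbon ring of C8, C5, C7, C9, C2 and C4. The other bridgehead, C9, carries the ring oxygen O11 and stands next to C2, which bears a difluoromethyl group in both members. The reaction as drawn is `O=[C:6]1[O:11][C@H:9]2[CH:7]=[CH:5][C@:8]1(C(F)(F)F)[CH:4]=[C:2]2C(F)F>>O=[C:6]=[O:11].FC(F)[c:2]1[cH:9][cH:7][cH:5][c:8](C(F)(F)F)[cH:4]1`. C8-C6 breaks and C9-O11 breaks; C6 and O11 leave as carbon dioxide, and the six-membered ring ends as the benzene ring of the product. The varied group stands on a reacting atom, at one end of a bond that breaks.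

The forecaster reasoned that the trifluoromethyl group would raise the energy of the reactant at this bridgehead. It reasoned that this energy would be given back as the bridge lengthened in the transition state. It argued that the inductive pull of the same group would help C9-O11 to break by stabilizing the carboxylate-like fragment. The fluoro group was thought to gain neither advantage to the same degree, and its lone-pair donation was expected to work partly against the departure of that fragment. The forecaster concluded that the trifluoromethyl member would have the lower barrier, and it judged how wide the gap would be.

Barriers are counted from the reactant at its lowest located minimum; unless something else is named they are given in electronic energy, in the gas phase, at ωB97M-V/def2-TZVP//B3LYP-D3(BJ)/def2-SVP. On the direction of the effect, the blind forecast that the trifluoromethyl member would have the lower barrier does not hold: the barrier in electronic energy above the reactant at its lowest located minimum at ωB97M-V/def2-TZVP//B3LYP-D3(BJ)/def2-SVP in the gas phase for the fluoro member, 18.9 kcal/mol, is lower than that for the trifluoromethyl member, 20.2 kcal/mol. The blind forecast of 2.0 kcal/mol for the gap by which the trifluoromethyl member would lie below the other, both barriers taken in electronic energy above the reactant at its lowest located minimum at ωB97M-V/def2-TZVP//B3LYP-D3(BJ)/def2-SVP in the gas phase, came out 3.3 kcal/mol too large. For the change on C8 from fluoro to trifluoromethyl, the barrier in electronic energy above the reactant at its lowest located minimum at ωB97M-V/def2-TZVP//B3LYP-D3(BJ)/def2-SVP in the gas phase of the fluoro member lies 1.3 kcal/mol below that of the trifluoromethyl member.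

The transition states are the next question, with C8-C6 at the substituted carbon and C9-O11 at the other bridgehead. Bond orders are Wiberg bond orders in the IAO basis, at B3LYP-D3(BJ)/def2-SVP. Set side by side, the two members are about the same in the mean share of their change in bond order that the two breaking bonds have made, the share of its change in bond order that C8-C6 has made, the share of its change in bond order that C9-O11 has made and the synchronicity, all at the transition state.

The step ends in carbon dioxide and the arene `FC(F)c1cccc(C(F)(F)F)c1` for the trifluoromethyl member, and in carbon dioxide and `Fc1cccc(C(F)F)c1` for the fluoro member. At that end of the path, the reaction energy in electronic energy between the separate, relaxed molecules of the two sides at ωB97M-V/def2-TZVP//B3LYP-D3(BJ)/def2-SVP in the gas phase for the trifluoromethyl member, -45.7 kcal/mol, is higher than that for the fluoro member, -47.7 kcal/mol. Last comes the level of the geometries themselves, where the barrier in electronic energy above the reactant at its lowest located minimum at B3LYP-D3(BJ)/def2-SVP in the gas phase for the fluoro member, 13.8 kcal/mol, is lower than that for the trifluoromethyl member, 15.1 kcal/mol.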